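`C[C:7]1=[CH:1][CH:5]=[CH:8][C@@H:6]1[SiH3:3]>>C[C@@:7]1([SiH3:3])[CH:1]=[CH:5][CH:8]=[CH:6]1`

`CO[C:7]1=[CH:1][CH:5]=[CH:8][C@@H:6]1[SiH3:3]>>CO[C@@:7]1([SiH3:3])[CH:1]=[CH:5][CH:8]=[CH:6]1`

Each of the two reactions drawn here, read from left to right, is a [1,5]-sigmatropic shift of a silyl group around a cyclopentadiene ring.

The single change between the two structures is the group on C7: the methyl member carries a methyl group there, and the methoxy member carries a methoxy group, bonded to C7 through its oxygen. Each reactant is a cyclopentadiene with a five-membered carbon ring. The ring runs C7, C1, C5, C8, C6, with double bonds at C7-C1 and C5-C8. The silyl group, through its silicon atom Si3, stands on the saturated ring carbon C6, which also bears a hydrogen. C6 and C7 are neighbours in the ring. In both reactions, Si3-C7 forms and Si3-C6 breaks. C7-C1 and C5-C8 drop to single bonds; C1-C5 and C6-C8 rise to double bonds. The varied group sits directly on C7, an atom that gains a bond. Each product is a cyclopentadiene whose saturated ring carbon C7 bears both the silyl group and the varied group.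

No lower barrier is named where the two lie within 1.0 kcal/mol; each structure is the one optimised at B3LYP-D3(BJ)/def2-SVP, whatever the level of its energy; all barriers here are electronic energies in the gas phase; the two barriers have the same kind of zero: the reactant at its lowest located minimum. The methyl member comes to a barrier of 15.8 kcal/mol at B3LYP/def2-SVP, the methoxy member to one of 21.9 kcal/mol, a gap of 6.1 kcal/mol with the methyl member as the lower. At B3LYP-D3(BJ)/def2-SVP the calculation gives 15.3 kcal/mol for the methyl member and 20.9 kcal/mol for the methoxy member: the methyl member has the lower barrier, by 5.6 kcal/mol. Between B3LYP/def2-SVP and B3LYP-D3(BJ)/def2-SVP the two barriers move by -0.5 kcal/mol (the methyl member) and -1.0 kcal/mol (the methoxy member); taken as the methoxy member's barrier less the methyl member's, the gap is +6.1 kcal/mol at B3LYP/def2-SVP and +5.6 kcal/mol at B3LYP-D3(BJ)/def2-SVP, a move of 0.5 kcal/mol. For the 132 pairs counted in this class, which 107 reactions make up, a barrier's move has a median size of 0.8 kcal/mol, a gap's move one of 0.4 kcal/mol, and eight of ten gaps move by no more than 0.6 kcal/mol; among the 102 pairs with a called gap at B3LYP/def2-SVP the order is the same at B3LYP-D3(BJ)/def2-SVP for 94, the other way round for none and too close to call for 8; this pair is one of those counted. If a further pair of this class is in question, the gap at B3LYP/def2-SVP carries over to B3LYP-D3(BJ)/def2-SVP as it is, within 0.6 kcal/mol in eight cases of ten; the barriers themselves move at least twice as far: 0.8 kcal/mol in the median against 0.4 kcal/mol; these numbers leave aside how near either level comes to the truth. This pair's own move of the gap, 0.5 kcal/mol, lies within the 0.6 kcal/mol that covers eight cases of ten; and the order stands: the lower barrier is the methyl member's at B3LYP/def2-SVP and at B3LYP-D3(BJ)/def2-SVP.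

How often such an estimate holds was counted on some computed cases of the class; for further cases it may hold less often.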